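`OC(c1ccc(O[CH2:6][c:5]2[c:4](-[c:1]3[c:7](ccc[c:8]3C([F:9])(F)F)[Cl:2])[n:3]oc2-c2cn[nH]c2)cc1)=O`

A: The part that moves is the benzene ring on C1, which swings about the C4-C1 bond against the isoxazole ring. Here is the whole molecule: `OC(c1ccc(O[CH2:6][c:5]2[c:4](-[c:1]3[c:7](ccc[c:8]3C([F:9])(F)F)[Cl:2])[n:3]oc2-c2cn[nH]c2)cc1)=O`.

B: Beyond C5 the isoxazole holds a pyrazole ring, and the methylene carbon on C5 carries H6 and an ether oxygen leading to a benzoic acid ring. What happens here is the passage of two linked aromatic rings through one plane.

A: Those outer rings simply ride along on the motion. Next to the axis, N3 is bare, C5 bears a methylene carbon, C8 bears a trifluoromethyl group and C7 bears a chlorine. In the flat form C5 lines up with C8, and N3 with C7.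

B: Both energies and geometries were taken from a neural network potential named OrbMol v2.

A: The labels to follow are H6 on the methylene carbon and F9 in the trifluoromethyl group. A forecaster saw only the drawing and the motion.

B: The forecaster judged that the benzene ring had to sit almost perpendicular to the isoxazole at the start, as no flatter angle could house both groups beside the axis. Conjugation across the bond seemed too weak a reward to compete. The unequal neighbours suggested a small tilt off exact orthogonality, with the trifluoromethyl leaning away from the methylene and perhaps a weak contact to the ether oxygen. The forecaster took the specified passage for the harder of the possible routes, as it drove the largest group into the methylene while chlorine pressed more mildly on the ring nitrogen and its lone pair. The splay of the five-membered ring seemed to help somewhat. Stretching of the bond, bending of both rings, an inward turn of the methylene hydrogen and rotation of the trifluoromethyl all looked like substantial reliefs, yet they did not appear to remove the crowding. The forecaster settled on a tall barrier and a very slow rotation.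

A: Now the calculation, beginning with the geometry along the path. At the top the angle between the two ring planes comes to 11°; it is about 75° at the outset and about 75° at the finish. The guess for the twist at the start, 82°, lay about 7° too wide.

B: Next come the frame and the bond itself. At the top the dihedral angle C5-C4-C1-C7 comes to 174°. C4-C1 is 1.48 Å at the outset, 1.51 Å at the top and 1.48 Å at the finish. The angle C5-C4-C1 passes from 129° through 139° at the top to 127°.

A: Then the contacts. At the top, where C5 meets C8, H6···F9 is down to 2.02 Å. Where N3 passes C7, N3···Cl2 closes to 2.71 Å at the top.

B: The zero is the starting form, with gas-phase electronic energy.

A: The path crests at a saddle point 28.1 kcal/mol above the start. The barrier rests on a single starting conformer.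

B: For the barrier the forecast was 31.0 kcal/mol, 2.9 kcal/mol too high.

A: The potential imitates ωB97M-V in def2-TZVPD.

B: The end minus the start is 0.5 kcal/mol, too little to call one the lower.

A: The passage with C5 facing C7 was not computed.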